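`CC(C)(C1CCC1)[c:5]1[n:7][s:1][c:2](=O)[o:4]1>>CC(C)(C1CCC1)[C:5]#[N+:7][S-:1].O=[C:2]=[O:4]`

`CC(=O)C(C)(C)[c:5]1[n:7][s:1][c:2](=O)[o:4]1>>CC(=O)C(C)(C)[C:5]#[N+:7][S-:1].O=[C:2]=[O:4]`

As drawn, from left to right, either reaction is a loss of carbon dioxide from a 1,3,4-oxathiazol-2-one to a nitrile sulfide.

The single change between the two structures is one substituent: the cyclobutyl member carries a cyclobutyl group where the acetyl member carries an acetyl group. In either member the reactant is a five-membered heterocycle holding one sulfur, one nitrogen, one oxygen and two carbons, with a carbonyl oxygen outside the ring. Going round the ring, C5 is bonded to N7, N7 to S1, S1 to C2, C2 to O4, and O4 back to C5. The carbonyl oxygen stands on C2. On C5 stands a quaternary carbon that bears two methyl groups and the changed group, and this carbon has no bond that breaks as drawn. The changed group therefore sits on no ring atom: one carbon separates it from C5, an atom that loses a bond. The same two bonds break in both members, C5-O4 and S1-C2, and no bond forms between atoms that were apart. C2-O4 rises to a double bond, and C5-N7 is drawn as a triple bond in the nitrile sulfide. There N7 carries a formal positive charge and S1 a formal negative charge. C2, O4 and the carbonyl oxygen make up the second product, carbon dioxide.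

Both members' barriers are counted from the reactant at its lowest located minimum; electronic energy and the gas phase hold for every barrier here; one set of geometries, from B3LYP-D3(BJ)/def2-SVP, serves both levels; gaps of 1.0 kcal/mol or less are left uncalled. The barriers at B3LYP-D3(BJ)/def2-SVP are 31.1 kcal/mol for the cyclobutyl member and 32.1 kcal/mol for the acetyl member: 1.0 kcal/mol apart, and so too close to call. At B3LYP-D3(BJ)/def2-TZVP the barrier is 29.7 kcal/mol for the cyclobutyl member and 31.2 kcal/mol for the acetyl member; between the two lies a gap of 1.5 kcal/mol, the cyclobutyl member being the lower. Going from B3LYP-D3(BJ)/def2-SVP to B3LYP-D3(BJ)/def2-TZVP, the barrier of the cyclobutyl member moves by -1.4 kcal/mol, that of the acetyl member by -0.9 kcal/mol; the gap between the two, counted as the acetyl member's barrier less the cyclobutyl member's, changes from +1.0 kcal/mol to +1.5 kcal/mol, by 0.5 kcal/mol. With 189 pairs of 157 reactions of this class counted, by size, the median move is 0.6 kcal/mol for a barrier and 0.2 kcal/mol for a gap, and eight gaps of ten move by 0.4 kcal/mol or less; 73 of the pairs have a gap that is called at B3LYP-D3(BJ)/def2-SVP: at B3LYP-D3(BJ)/def2-TZVP the order is kept in 72 of these, turned round in none and too close to call in 1; this pair is among those counted. Should a further pair of this class come up, the estimate of the gap at B3LYP-D3(BJ)/def2-TZVP is the gap at B3LYP-D3(BJ)/def2-SVP, to within 0.4 kcal/mol in eight cases of ten; a barrier by itself moves by 0.6 kcal/mol in the median, at least twice as far as a gap (0.2 kcal/mol); these numbers are on the change of level alone, not on how true either level is. Here the gap moves by 0.5 kcal/mol and so lies beyond the 0.4 kcal/mol that eight of ten keep; and an order that cannot be called at B3LYP-D3(BJ)/def2-SVP is called at B3LYP-D3(BJ)/def2-TZVP: the lower barrier is the cyclobutyl member's.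

How often such an estimate holds was counted on some computed cases of the class; for further cases it may hold less often.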